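How high is the barrier when one aromatic ring swings past its neighbour? Start at the drawings: `[cH:4]1cnc2[c:1]([n:9]c(C)c(n2[C@H](CC)C2CC2)=O)[c:3]1-[c:8]1[c:5]([CH3:10])cc(c(Cl)[cH:7]1)OC`, molecule A, and `c1nc2n(CCN3CCCCC3)n[cH:12][c:17]2[c:16]([n:18]1)-[c:11]1[cH:13]ccn[c:19]1[CH3:15]`, molecule B. Each shows the passage of two linked aromatic rings through one plane. Both axes tie a single six-membered ring to a six-membered ring of a fused system. The partners differ: in molecule A a benzene ring sits on the pyridine ring of a pyridine fused to a pyrazinone, and in molecule B a pyridine ring sits on the pyrimidine ring of a pyrimidine fused to a pyrazole. OrbMol v2 (a neural network potential) provided both energies and geometries.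

Take molecule A first. What flanks its axis? Of the four atoms beside the axis of molecule A, C4 bears a hydrogen, C1 belongs to a fused ring, C7 bears a hydrogen and C5 bears a methyl group. Which atoms meet as the rings pass? In the flat form of molecule A C1 lines up with C7, and C4 with C5. How far do the rings turn? In the first minimum the angle between the two ring planes of molecule A is about 60°, at the saddle point 0°, in the second minimum about 60°. The torsion angle C1-C3-C8-C5 of molecule A measures 180° at the saddle point. What contacts do you find on the two edges? Where C1 of molecule A passes C7, N9···H7 closes to 1.96 Å at the transition state. On the edge where C4 of molecule A faces C5, the closest contact at the saddle point is H4···H10 at 1.91 Å. Does the axis respond? At the saddle point C3-C8 of molecule A comes to 1.51 Å; it is 1.49 Å in the first minimum and 1.49 Å in the second minimum. The angle C3-C8-C7 of molecule A stays at 119° throughout. What does the climb cost you? The scale is gas-phase electronic energy, from the starting form. You find a barrier of 12.6 kcal/mol for molecule A. Each barrier comes from one starting conformer only. The end of molecule A lies at 0.0 kcal/mol against the start, which counts as level. The potential approximates ωB97M-V in def2-TZVPD.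

Now follow molecule B, whose pyridine nitrogen is bonded to C19. What stands around its axis? Around C11-C16 of molecule B, C17 belongs to a fused ring, N18 is bare, C19 bears a methyl group and C13 bears a hydrogen. Who passes whom? Going through the plane brings C19 of molecule B past N18 and C13 past C17. What does the turn look like here? The twist about C11-C16 of molecule B moves from about 45° through 0° in the transition structure to about 45°. The torsion angle C19-C11-C16-C17 of molecule B is 180° in the transition structure. Where do the atoms meet? Where C19 of molecule B passes N18, the nearest approach is H15···N18 at 2.52 Å. At the saddle point, where C13 of molecule B meets C17, H13···H12 is down to 1.87 Å. And the bond itself? C11-C16 of molecule B moves from 1.48 Å through 1.49 Å in the transition structure to 1.48 Å. The angle C19-C11-C16 of molecule B reads 124° at the saddle, against 123° in the first minimum and 123° in the second minimum. At the top you reach a saddle point 4.3 kcal/mol above the start for molecule B. Each molecule has a single located saddle point here, and more may exist. The end of molecule B lies at 0.1 kcal/mol against the start, which counts as level.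

Now set the two side by side. Molecule B passes over a barrier 8.3 kcal/mol lower than that of molecule A. Before you credit that gap to the axis alone, look at the outer edges of the drawings: molecule A holds a methoxy group and a chlorine on its benzene ring and a cyclopropyl-bearing chain on the pyrazinone nitrogen, while molecule B holds a piperidine ring on an ethyl tether from the pyrazole nitrogen. These molecules differ in more than the groups beside the axis.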